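Which bonds have to be made and broken in `C[C:5]#[N+:1][CH2-:4].CC(=O)OC[C:2]#[C:9]C>>CC(=O)OC[C:2]1=[C:9](C)[CH2:4][N:1]=[C:5]1C`, and how does this step stand in its class?

The step drawn here, read from left to right, is a 1,3-dipolar cycloaddition of a nitrile ylide to an alkyne.

C5-C2 and C4-C9 have to be made, and these two new bonds link the two reactants. No pair of atoms bonded on the left is parted on the right. What is lost is one link of each triple bond: C2-C9 is a triple bond in the alkyne and a double bond in the product, and N1 and C5 are likewise triply bonded in the ylide and doubly bonded in the product. In the ylide, C5 carries a methyl group and N1 bears the positive charge. N1 is singly bonded to C4, a methylene carbon with the negative charge. In the alkyne, C9 carries a methyl group, while C2 carries a methylene group whose oxygen belongs to an acetate ester. The product is a five-membered ring of four carbons and one nitrogen, and it carries no formal charge. Its ring runs from C2 to C9, on to C4, N1 and C5, and back to C2.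

A reaction energy is the difference between the separate, relaxed molecules of the two sides; all energies are electronic energies in the gas phase; the two levels differ in how the energy is computed, not in the structures: the geometries are those of B3LYP-D3(BJ)/def2-SVP. For this step the calculation gives a reaction energy of -95.4 kcal/mol at B3LYP-D3(BJ)/def2-SVP and of -89.1 kcal/mol at B3LYP-D3(BJ)/def2-TZVP: a shift of +6.3 kcal/mol. Within the class, over 296 counted steps, shifts run from +5.1 kcal/mol to +6.4 kcal/mol in eight cases of ten, with a median of +5.6 kcal/mol; this step, one of those counted, lies inside that span. As to a further step of the class, add 5.6 kcal/mol to the value at B3LYP-D3(BJ)/def2-SVP, and the result estimates that step's reaction energy at B3LYP-D3(BJ)/def2-TZVP; 0.8 kcal/mol is the margin, as far as that span reaches from the median; such a margin covers the move from one level to the other and says nothing of the error left at the second. This step by the rule: -95.4 kcal/mol plus 5.6 kcal/mol comes to -89.8 kcal/mol; the calculation at B3LYP-D3(BJ)/def2-TZVP has -89.1 kcal/mol, 0.7 kcal/mol away, inside the margin. B3LYP-D3(BJ)/def2-TZVP puts this step's reaction energy too high: on the same geometries ωB97M-V/def2-TZVP gives -98.7 kcal/mol.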